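Notes to self on one step: `O=c1o[cH:2][cH:3][cH:9][c:7]1F.FC(F)[C:4]#[CH:6]>>O=C1O[C@@H:2]2[CH:3]=[CH:9][C@@:7]1(F)[C:4](C(F)F)=[CH:6]2`. Start with what sits on the reacting atoms. In the ring on the left, C7 carries the fluorine and is bonded to the carbonyl carbon. C2 carries a hydrogen and is bonded to the ring oxygen. On the alkyne, C4 carries the difluoromethyl group and C6 carries a hydrogen. Two new bonds form, C7-C4 and C2-C6, so the fluorine-bearing ring carbon meets the substituted alkyne carbon. Inside the ring, C9-C3 rises to a double bond, while C7-C9 and C3-C2 each drop to a single bond, and in the alkyne, C4-C6 drops from a triple to a double bond.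

The step drawn here, read from left to right, is a Diels-Alder reaction of a 2-pyrone with an alkyne.

The forecaster reasoned that disturbing the conjugation of the pyrone would cost more than disturbing an open-chain diene. It thought the bridged bicycle of the product would carry a cost of its own. The forecaster concluded that the reaction would still release energy, though less than an open diene would give. For the climb, the forecaster judged the fluorine, the lactone carbonyl and the difluoromethyl group all to be withdrawing, and it reasoned that the partners would be mismatched. It expected the linear alkyne to pay for bending on the way up. The forecaster thought the fluorine and the carbonyl would encumber the forming bond at C7. All of this should make for a hard climb.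

Now the energies. What follows is electronic energy at ωB97M-V/def2-TZVP on geometries from B3LYP-D3(BJ)/def2-SVP in the gas phase wherever nothing else is named, with each barrier counted from the separated molecules.

The saddle point sits at a barrier in electronic energy above the separated molecules at ωB97M-V/def2-TZVP//B3LYP-D3(BJ)/def2-SVP in the gas phase that comes to 19.4 kcal/mol. On the barrier, the blind forecast of 27.0 kcal/mol for the barrier in electronic energy above the separated molecules at ωB97M-V/def2-TZVP//B3LYP-D3(BJ)/def2-SVP in the gas phase lies 7.6 kcal/mol over the calculated value.

Next, walk through the kinds of energy. The first correction brings a barrier in electronic energy with zero-point energy above the separated molecules at ωB97M-V/def2-TZVP//B3LYP-D3(BJ)/def2-SVP in the gas phase that comes to 20.1 kcal/mol. Then comes a barrier in enthalpy above the separated molecules at ωB97M-V/def2-TZVP//B3LYP-D3(BJ)/def2-SVP in the gas phase that comes to 19.7 kcal/mol. The next entry on the list is a barrier in free energy (harmonic, 1 atm) above the separated molecules at ωB97M-V/def2-TZVP//B3LYP-D3(BJ)/def2-SVP in the gas phase that comes to 33.2 kcal/mol.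

Reminder on the low modes: each vibration's entropy is placed between that of a harmonic oscillator and that of a free rotor, the softer vibrations sitting nearer the rotor, while zero-point energy and enthalpy stay harmonic.

That treatment yields a barrier in free energy (low modes after Grimme, 1 atm) above the separated molecules at ωB97M-V/def2-TZVP//B3LYP-D3(BJ)/def2-SVP in the gas phase that comes to 33.8 kcal/mol. Switching the standard state gives a barrier in free energy (harmonic, 1 M) above the separated molecules at ωB97M-V/def2-TZVP//B3LYP-D3(BJ)/def2-SVP in the gas phase that comes to 31.3 kcal/mol. The low-mode version of that entry is a barrier in free energy (low modes after Grimme, 1 M) above the separated molecules at ωB97M-V/def2-TZVP//B3LYP-D3(BJ)/def2-SVP in the gas phase that comes to 31.9 kcal/mol. Back on the geometry's own level, going from electronic energy to free energy (low modes after Grimme, 1 M) at B3LYP-D3(BJ)/def2-SVP in the gas phase raises the barrier, counted from the separated molecules, by 12.5 kcal/mol.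

Now swap the method and leave the atoms where they are. Keeping the structures of the saddle point and of the minima on both sides as B3LYP-D3(BJ)/def2-SVP gave them, the barrier in electronic energy above the separated molecules in the gas phase is 14.8 kcal/mol at B3LYP-D3(BJ)/def2-SVP, 15.7 kcal/mol at M06-2X/6-31G(d), 15.7 kcal/mol at PBE0-D3(BJ)/def2-TZVP, 22.6 kcal/mol at ωB97X-D/def2-TZVP and 19.4 kcal/mol at ωB97M-V/def2-TZVP. Taking each one against the starting method, going from B3LYP-D3(BJ)/def2-SVP to ωB97X-D/def2-TZVP//B3LYP-D3(BJ)/def2-SVP, in electronic energy in the gas phase, raises the barrier, counted from the separated molecules, by 7.8 kcal/mol. For the Minnesota functional, going from B3LYP-D3(BJ)/def2-SVP to M06-2X/6-31G(d)//B3LYP-D3(BJ)/def2-SVP, in electronic energy in the gas phase, moves the barrier, counted from the separated molecules, by 0.9 kcal/mol, which counts as about the same. The hybrid with the triple-zeta basis reads this way: going from B3LYP-D3(BJ)/def2-SVP to PBE0-D3(BJ)/def2-TZVP//B3LYP-D3(BJ)/def2-SVP, in electronic energy in the gas phase, moves the barrier, counted from the separated molecules, by 0.9 kcal/mol, which counts as about the same.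

Last, where the step leads. The path ends with a reaction energy of -38.9 kcal/mol in electronic energy between the minima at the two ends of the path at ωB97M-V/def2-TZVP//B3LYP-D3(BJ)/def2-SVP in the gas phase. The starting method has a reaction energy of -34.8 kcal/mol in electronic energy between the minima at the two ends of the path at B3LYP-D3(BJ)/def2-SVP in the gas phase. The two sides show a reaction energy of -43.9 kcal/mol in electronic energy between the separate, relaxed molecules of the two sides at ωB97M-V/def2-TZVP//B3LYP-D3(BJ)/def2-SVP in the gas phase. The blind forecast of -21.0 kcal/mol for the reaction energy in electronic energy between the separate, relaxed molecules of the two sides at ωB97M-V/def2-TZVP//B3LYP-D3(BJ)/def2-SVP in the gas phase lies 22.9 kcal/mol over the calculated value.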